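`COC(=O)[C:10]1=[C:8](N(C)C(C)=O)[N:4](C)[C:5](=[O:2])[C:7]1=[O:6]`

N4-C5 and C5-C7 are the bonds to make or break in `COC(=O)[C:10]1=[C:8](N(C)C(C)=O)[N:4](C)[C:5](=[O:2])[C:7]1=[O:6]>>COC(=O)[C:10](/[C:8](N(C)C(C)=O)=[N:4]/C)=[C:7]=[O:6].[C-:5]#[O+:2]`. The step drawn here, read from left to right, is a loss of carbon monoxide from a pyrrole-2,3-dione to an imidoylketene. Both of those bonds break, and no bond on the right joins two atoms that were apart on the left. One molecule stands on the left and two on the right.

The reactant is a five-membered ring of one nitrogen and four carbons. Its ring bonds are N4-C5, C5-C7, C7-C10, C10-C8 and N4-C8, with C10-C8 drawn double. C5 and C7 are both carbonyl carbons, C5 bearing O2 and C7 bearing O6. N4 carries a methyl group, C10 carries the methyl ester group, and C8 carries an amide nitrogen that has a methyl group and an acetyl group on it.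

C5 has only three partners in the reactant: N4, C7 and O2. With N4-C5 and C5-C7 broken, C5 leaves with O2 as carbon monoxide, `[C-:5]#[O+:2]`, drawn with a triple bond between C5 and O2, a negative formal charge on C5 and a positive one on O2.

The other product, `C/[N:4]=[C:8](/[C:10](=[C:7]=[O:6])C(=O)OC)N(C)C(C)=O`, is an open chain. N4-C8 rises to a double bond, which makes N4 an imine nitrogen with two partners, C8 and its methyl group. C10-C8 drops to a single bond. C7-C10 rises to a double bond, and C7 now has double bonds to both C10 and O6: that is the ketene unit, attached through C10 to C8.

Electronic energies in the gas phase are used throughout; a reaction energy is the difference between the separate, relaxed molecules of the two sides; both levels are run on one set of geometries, from B3LYP-D3(BJ)/def2-SVP. For this step the calculation gives a reaction energy of 33.6 kcal/mol at B3LYP/def2-SVP and of 37.0 kcal/mol at B3LYP-D3(BJ)/def2-SVP; the shift is +3.4 kcal/mol. Over 226 counted steps of this class, the median shift is +3.9 kcal/mol and eight of ten fall between +3.4 kcal/mol and +4.2 kcal/mol; among those counted, this step lies at the lower end of that span. Given a further step of the class, the class's rule gives that step's reaction energy at B3LYP-D3(BJ)/def2-SVP as the one at B3LYP/def2-SVP plus 3.9 kcal/mol, allowing 0.5 kcal/mol (how far that span reaches from its median); such a margin covers the move from one level to the other and says nothing of the error left at the second. On this step: 33.6 kcal/mol plus 3.9 kcal/mol gives 37.5 kcal/mol, where B3LYP-D3(BJ)/def2-SVP gives 37.0 kcal/mol, 0.5 kcal/mol away, inside the margin. On the same geometries the more reliable ωB97M-V/def2-TZVP gives this step a reaction energy of +27.5 kcal/mol.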